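What can be trusted before any number is in hand? Only the drawing: `C(F)(F)(F)[C@@]1([OH:8])c2ccccc2N(C1=O)Cc1c(F)cc(-c2cn[nH]c2)cc1.C1CN(CC1)c1cc[n+:7](cc1)[C:1](=O)C(C)C.CC([O-:5])=O>>c1c2c(ccc1)N(Cc1ccc(-c3cn[nH]c3)cc1F)C([C@@]2([O:8][C:1](C(C)C)=O)C(F)(F)F)=O.O=C(C)[OH:5].C1CCCN1c1cc[n:7]cc1`. Begin with what stands around the reacting atoms. O8 and H8 make up a hydroxyl group on a carbon of the five-membered ring. That ring carbon also bears a trifluoromethyl group, and its other two neighbours are the amide carbonyl carbon and a carbon of the fused benzene ring. C1 carries a double-bonded oxygen, an isopropyl group and N7. N7 is the formally positive nitrogen of a pyridine ring, with a pyrrolidine ring on the ring carbon opposite N7. O5 belongs to the acetate, which bears the formal negative charge.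

The labels show what must change: O8-C1 and H8-O5 form, while C1-N7 and O8-H8 break. As drawn, the step is an acyl transfer from an acyl pyridinium ion to an alcohol, with a carboxylate taking the proton.

How close does O8 come to C1 at the transition state? How much does C1-N7 stretch? Which oxygen stands nearer to H8, O8 or O5? Each length needs a reference. The reactant has C1-N7 measuring 1.47 Å at the path's start and O8-H8 at 1.04 Å at the reactant end. At the transition state the calculation finds 1.92 Å for O8-C1 and 1.02 Å for H8-O5 and 1.54 Å for C1-N7 and 1.57 Å for O8-H8 at the saddle point. The product has O8-C1 at 1.37 Å at the product end of the path and H8-O5 at 0.98 Å at the end of the path.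

Are lengths enough? A sceptic asks for a second measure, and here the Wiberg bond orders come from GFN2-xTB. How much bond does C1 share with O8 and with N7 in the transition state? The optimised structure has an O8-C1 bond order of 0.36 in the transition structure and a C1-N7 bond order of 0.80. And what of the two bonds at H8? The saddle point carries an H8-O5 bond order of 0.73 and an O8-H8 bond order of 0.10.

Structures and bond orders leave the cost unstated. What is the barrier, and where does the step finish in energy? Energies and coordinates were taken from the neural network potential OrbMol v2. The potential imitates ωB97M-V/def2-TZVPD. Every electronic energy includes a correction from a small network trained on related steps at the potential's target DFT level. One convention applies: the zero is the minimum at the start of the path, with gas-phase electronic energy; at the reactant end the molecules form one complex. The step has a barrier of 8.3 kcal/mol. That leaves the balance of the step, for which the calculation gives an energy change of -8.0 kcal/mol between the two end minima, with the products still together as one complex. One conformer and arrangement of the partners was followed, and a lower one is not ruled out. Electronic energies contain no zero-point energy, and a hydrogen moves in this step. At the end of this path the pyridine has left the carbon; a shallow tetrahedral adduct on the way is not ruled out at the reference level.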